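Which groups sit on or next to the reacting atoms? The step as drawn runs `COC(=O)[CH:4]=[N+:8]=[N-:6].C1[CH:7]=[CH:1]1>>COC(=O)[C@@H:4]1[N:8]=[N:6][C@H:1]2C[C@@H:7]12`. In the diazo compound `COC(=O)[CH:4]=[N+:8]=[N-:6]`, C4 bears one hydrogen and the ester group, which is joined to it through its carbonyl carbon and ends in a methoxy group. C4 is also bonded to N8, the inner nitrogen, which has a positive formal charge. N6 is the terminal nitrogen and has a negative formal charge. The other partner, `C1[CH:7]=[CH:1]1`, is cyclopropene, a three-membered ring. C7 and C1 are joined by its double bond, each bears one hydrogen, and the ring's unlabelled methylene carbon stands next to both of them.

The step drawn here, read from left to right, is a 1,3-dipolar cycloaddition of a diazo compound to an alkene.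

Which atom of one partner meets which atom of the other? C4, the carbon with the ester group, meets C7, and C4-C7 forms. N6, the terminal nitrogen, meets C1, and N6-C1 forms. Those are the two new bonds, and they join the ends of the diazo unit to the two carbons of the double bond.

What becomes of the bonds already present? C4-N8 drops to a single bond, and C7-C1 drops to a single bond. N8-N6 is drawn as a double bond on both sides of the arrow. Every pair of atoms bonded on the left stays bonded on the right, and the formal charges on N8 and N6 are gone from the drawn product.

What does the product look like? In `COC(=O)[C@@H:4]1[N:8]=[N:6][C@H:1]2C[C@@H:7]12`, the atoms C4, N8, N6, C1 and C7 make up a five-membered ring, and N8 and N6 are its two adjacent nitrogens. The methylene carbon still bridges C1 and C7, so a three-membered ring shares the C7-C1 bond with the five-membered one. C4 keeps its hydrogen and its ester group, and C1 and C7 each keep their hydrogen.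

What shape do the atoms take on the way? At the saddle point the reacting atoms form a ring of five atoms, and in this transition state the ester's carbonyl group is s-trans to the reacting C4-N8 double bond.

How far a bond has come means the share that it has made of its change in Wiberg bond order between the path's two ends; energies are electronic, at B3LYP-D3(BJ)/def2-SVP, in the gas phase, counted from the complex of the two partners. 13.7 kcal/mol up to the saddle point, -46.8 kcal/mol from end to end of the path. The saddle point has C4-C7 at 2.26 Å (bond order 0.29) and N6-C1 at 2.32 Å (bond order 0.26). The 657 steps of its class, computed alike, have a median of 34% for how far the two forming bonds have come at the saddle point, and eight of ten lie between 27% and 39%; here it is 27% on the mean: this step lies at the lower edge of that span, within a point of its end. Of these steps the half with a reaction energy of -23.3 kcal/mol or under has its saddle points at a median of 32%, the other half at 37%: in this class the bonds have come less far at the saddle points of the more downhill steps; this step is of the more downhill half. Three classes, computed alike and ordered by their median reaction energies, each with that median and, behind it, the median of how far the bonds have come at its saddle points: 120 steps of the kind an epoxidation of an alkene by a peracid (the Prilezhaev reaction): -52.6 kcal/mol, 28%; this step's own class, 657 steps: -23.3 kcal/mol, 34%; 508 steps of the kind a [1,5]-sigmatropic hydrogen shift: -3.4 kcal/mol, 49%. Eight of ten or more of the steps of this step's class keep within 7 points of its median; allow for as much on a next step of the class; less far the more downhill that next step is. On the same geometries the more reliable ωB97M-V/def2-TZVP gives this step a reaction energy of -54.0 kcal/mol. At ωB97M-V/def2-TZVP the median reaction energy for this step's class would be about -31 kcal/mol in place of -23.3 kcal/mol.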